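Which bonds have to be made and broken in `C[C:8](=O)[O:6]/[CH:2]=[CH:4]\[CH:7]=[N:5]\C(F)(F)F>>C[C:8](=O)[N:5](C(F)(F)F)/[CH:7]=[CH:4]\[CH:2]=[O:6]`, and what sits at the atoms that carry them?

N5-C8 is the bond to be made, and O6-C8 is the bond to be broken. As drawn, from left to right, this step is a 1,5-shift of an acyl group from oxygen to nitrogen.

The reactant is an enol acetate at one end of a chain of three carbons and an imine at the other end. O6 links C8 to C2, C2 is double-bonded to C4, C4 is single-bonded to C7, and C7 is double-bonded to N5. C8 is the carbonyl carbon of the acetyl group, with a methyl group and a carbonyl oxygen on it. N5 carries a trifluoromethyl group, and each of C2, C4 and C7 carries one hydrogen.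

The product is an amide at one end of that chain and an aldehyde at the other end. N5 bears three carbons: C8, C7 and the carbon of the trifluoromethyl group. O6 is bonded to C2 alone, as the aldehyde oxygen. Along the chain, C2-O6 rises to a double bond and C7-C4 rises to a double bond, while N5-C7 drops to a single bond and C4-C2 drops to a single bond.

By reaction energy is meant the difference between the reactant and the product, each at its lowest located minimum; the comparison is of electronic energies in the gas phase; both levels are run on one set of geometries, from B3LYP-D3(BJ)/def2-SVP. The reaction energy of this step is 3.6 kcal/mol at B3LYP-D3(BJ)/def2-SVP, 6.2 kcal/mol at ωB97M-V/def2-TZVP: a shift of +2.6 kcal/mol. Over 156 counted steps of this class, the median shift is +2.6 kcal/mol, with eight of ten between +0.7 kcal/mol and +3.4 kcal/mol; among those counted, this step lies inside that span. For a further step in this class, the reaction energy at ωB97M-V/def2-TZVP is estimated as the one at B3LYP-D3(BJ)/def2-SVP plus 2.6 kcal/mol, give or take 1.9 kcal/mol, as far as that span reaches from the median; the margin is on the shift between the two levels alone, not on how accurate either level is. On this step 3.6 kcal/mol plus 2.6 kcal/mol gives 6.2 kcal/mol, which is the value computed at ωB97M-V/def2-TZVP to the tenth.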